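The reaction is drawn as `C=[CH:4]CC1C=C1.N=[C:6]=[NH:5]>>[H]/N=[C:6](/[NH2:5])[C:4](=C)CC1C=C1`, and the groups on and next to its reacting atoms can be read straight from that drawing. What changes in this step is this: a carbon-carbon bond forms, a hydrogen-nitrogen bond forms, a carbon-hydrogen bond breaks and a carbon-nitrogen double bond becomes a single bond; the class of this step holds steps that start from two molecules, taken from a public data set and computed anew, that share one pattern of such changes with it. For the class it counts which bonds change and which of them share an atom, nothing else in the molecules; no member has more than 10 non-hydrogen atoms.

One molecule, `C=[CH:4]CC1C=C1`, is a terminal alkene that carries a cyclopropene ring. Its inner alkene carbon, C4, bears the hydrogen H4, a terminal methylene group joined to it by the double bond, and a methylene link whose other end is the saturated carbon of the three-membered ring. The double bond of the ring lies between the remaining two ring carbons. The other molecule, `N=[C:6]=[NH:5]`, is the parent carbodiimide: its central carbon C6 has a double bond to each of its two nitrogens, and each nitrogen carries one hydrogen. N5 is one of these nitrogens. Two bonds form in this step and one breaks. C6-C4 forms, joining the central carbon of the carbodiimide to the alkene carbon. C4-H4 breaks and N5-H4 forms, which passes H4 from carbon to nitrogen. C6-N5 drops to a single bond. At the saddle point the reacting atoms C4, C6, N5 and H4 form a ring of four atoms. New in the product, `[H]/N=[C:6](/[NH2:5])[C:4](=C)CC1C=C1`, is an amidine unit on C4: C4 bears C6 where H4 stood, and N5 is an amino nitrogen with two hydrogens, the former H4 among them.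

The two barriers are taken from the separated molecules; one level serves throughout, B3LYP-D3(BJ)/def2-SVP, for geometries and harmonic frequencies too; free energies are for ideal gases at 1 atm each, 298.15 K; in this class two molecules meet at the saddle point. To reach a free energy of activation the electronic barrier is corrected for zero-point energy, for thermal enthalpy and, through minus the temperature times its change, for entropy. In free energy the barrier of this step reads 67.2 kcal/mol, in electronic energy 55.8 kcal/mol: they differ by the correction, +11.4 kcal/mol. By itself the entropy term is +13.0 kcal/mol: two molecules that moved freely are one unit at the saddle point, and that motion is now vibration. 75 steps counted for the class: a median correction of +9.0 kcal/mol, four in five between +7.4 kcal/mol and +11.2 kcal/mol; this step's correction lies over that range. An estimate for a further step of the class: its electronic barrier and 9.0 kcal/mol on top, give or take 2.2 kcal/mol; at least four counted steps in five bear that out. The rule's answer for this step is 64.8 kcal/mol, the calculated barrier 67.2 kcal/mol; they part by 2.4 kcal/mol: outside the margin.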